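The nitrone `C/[CH:2]=[N+:9](/C)[O-:4]` carries a methyl group and one hydrogen on C2, and a second methyl group on N9, the nitrogen that stands between C2 and the oxygen O4. C2 is joined to N9 by a double bond, N9 bears the formal positive charge, and O4, bonded to N9 alone, bears the formal negative charge. The other molecule, `FC(F)[C:8]#[CH:6]`, is a terminal alkyne: C6 at the open end holds one hydrogen, and C8, joined to C6 by the triple bond, holds a difluoromethyl group. The open end of the alkyne bonds to the carbon of the nitrone as C2-C6 forms, and the oxygen bonds to the substituted alkyne carbon as O4-C8 forms. With these new bonds, C2-N9 drops to a single bond, C6-C8 drops to a double bond, and the formal charges are gone. The product `C[C@@H:2]1[N:9](C)[O:4][C:8](C(F)F)=[CH:6]1` holds a new ring of five atoms. In it C2 bears C6 beside its methyl group and hydrogen and is a stereocentre, O4 bears C8 as well as N9, and C6 and C8 are the two alkene carbons of the ring.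

A card (the numbers of one class's reactions, counted together) of this reaction's class rests on 55 reactions that we have computed ourselves; each is, as drawn, a 1,3-dipolar cycloaddition of a nitrone to an alkyne; they all pair a nitrone with a terminal alkyne; where a reaction has more than one path, the card counts the one that bonds the substituted carbon of the alkyne to the oxygen end of the dipole. Measured from the separated molecules, every barrier here is an electronic energy at ωB97M-V/def2-TZVP//B3LYP-D3(BJ)/def2-SVP in the gas phase. The card's barriers: median 10.6 kcal/mol; eight in ten from 8.0 kcal/mol to 12.7 kcal/mol. The card checks itself: one member is left out and estimated by the median of the rest, and so each in turn; the mean miss is 1.5 kcal/mol, and for 67% of the members the estimate comes within two kcal/mol. Without this reaction in the count the card's median, its estimate, is 10.6 kcal/mol. The calculation on this reaction itself puts the barrier at 10.2 kcal/mol. The range of eight in ten of the card's barriers has this one inside it. At 0.4 kcal/mol too high, the estimate's miss is smaller than the card's mean error of 1.5 kcal/mol. At the saddle point, for C2-C6 eight of ten of the card's reactions have 2.13 Å to 2.20 Å, the card estimates 2.16 Å, and the calculation gives 2.19 Å; for O4-C8 eight of ten of the card's reactions have 2.07 Å to 2.24 Å, the card estimates 2.16 Å, and the calculation gives 2.12 Å.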